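Two molecules meet here, and what each carries at its reacting atoms can be read off the drawing. In `[CH:8]#[N+:4][CH2-:2]` a three-atom chain runs from C8, a carbon with one hydrogen, through N4, which bears the formal positive charge, to C2, a methylene end with the formal negative charge. In `C[C:3](C1CC1)=[CH2:5]` the double bond joins C5, a bare methylene, to C3, which carries a methyl group and a cyclopropyl group. C3 has no hydrogen of its own, and it becomes a quaternary centre in either product.

The fork lies in which end of the chain bonds to which end of the double bond. On path 1, C8-C5 and C2-C3 form: `[CH:8]#[N+:4][CH2-:2].C[C:3](C1CC1)=[CH2:5]>>C[C@@:3]1(C2CC2)[CH2:2][N:4]=[CH:8][CH2:5]1`, with the product `C[C@:3]1(C2CC2)[CH2:5][CH:8]=[N:4][CH2:2]1`. On path 2, C8-C3 and C2-C5 form: `[CH:8]#[N+:4][CH2-:2].C[C:3](C1CC1)=[CH2:5]>>C[C@@:3]1(C2CC2)[CH:8]=[N:4][CH2:2][CH2:5]1`, with the product `C[C@@:3]1(C2CC2)[CH:8]=[N:4][CH2:2][CH2:5]1`. On each path C3-C5 drops to a single bond, and N4-C8 drops from a triple to a double bond. In the product of path 1, C3 is bonded to C2 and C5; in that of path 2, it is bonded to C8 and C5.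

The forecaster reasoned that a bond to C3 would be more comfortable with the thin end C8 than with C2 and its two hydrogens. The forecaster argued that a bond from C2 to C5 would leave partial positive or radical-like character on C3. It expected the methyl group and especially the cyclopropyl group to stabilize that character. It reasoned that a bond from C2 to C3 would leave such character on the primary carbon C5, which would offer no stabilization. The forecaster expected that path 2 would have the lower barrier.

Energies are given in electronic energy at ωB97M-V/def2-TZVP//B3LYP-D3(BJ)/def2-SVP in the gas phase, unless something else is named, and a barrier is counted from the separated molecules. The blind forecast that path 2 would have the lower barrier does not hold: the barrier in electronic energy above the separated molecules at ωB97M-V/def2-TZVP//B3LYP-D3(BJ)/def2-SVP in the gas phase on path 2, 9.7 kcal/mol, and that on path 1, 10.5 kcal/mol, are about the same.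

The two saddle points can now be followed bond by bond. Bond orders are Wiberg bond orders in the IAO basis and charges are IAO charges, at B3LYP-D3(BJ)/def2-SVP. For the two new bonds of path 1, C8-C5 at the transition state of path 1, 2.39 Å, is shorter than C2-C3, 2.47 Å. In terms of progress, C8-C5 and C2-C3 are about equally far along at the transition state of path 1. Path 2 forms C8-C3 and C2-C5. For these two, C8-C3 at the transition state of path 2, 2.42 Å, and C2-C5, 2.44 Å, are about the same, and at the transition state of path 2, C2-C5 and C8-C3 are about equally far along. Seen along each path as a whole, the transition state is early in both paths.

The comparison of the two paths comes back to their barriers. The barrier in electronic energy above the separated molecules at ωB97M-V/def2-TZVP//B3LYP-D3(BJ)/def2-SVP in the gas phase of path 1 and that of path 2 lie 0.8 kcal/mol apart, which counts as about the same. On that gap, path 2 and path 1 lie too close to name a winner.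

At the ends of the chain, the two paths are about the same in the charge on C8 and the charge on C2, all at the transition state. On the carbons of the double bond, path 1 shows C5 with a charge of -0.31 e at the transition state of path 1 and C3 with a charge of -0.01 e. Path 2 shows C5 with a charge of -0.34 e at the transition state of path 2 and C3 with a charge of 0.03 e.

Across the whole reaction, the reaction energy in electronic energy between the separate, relaxed molecules of the two sides at ωB97M-V/def2-TZVP//B3LYP-D3(BJ)/def2-SVP in the gas phase on path 2, -74.2 kcal/mol, and that on path 1, -74.5 kcal/mol, are about the same. Finally, the barrier in electronic energy above the separated molecules at B3LYP-D3(BJ)/def2-SVP in the gas phase on path 2, 6.9 kcal/mol, and that on path 1, 7.6 kcal/mol, are about the same.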